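`CC(=O)/[CH:8]=[N+:5](/C)[O-:2].CC(=O)N(C)[CH:4]=[CH2:7]`

Two bonds have to be made, C8-C7 and O2-C4, and the drawing shows where they go: `CC(=O)/[CH:8]=[N+:5](/C)[O-:2].CC(=O)N(C)[CH:4]=[CH2:7]>>CC(=O)N(C)[C@@H:4]1[O:2][N:5](C)[C@H:8](C(C)=O)[CH2:7]1`. On the left, C8 is the carbon of the carbon-nitrogen double bond and carries an acetyl group, N5 carries a methyl group and the positive charge, and O2 carries the negative charge. The other molecule has its carbon-carbon double bond between C4 and C7. C4 bears the amide nitrogen, and C7 is a methylene end. No bond comes apart in the drawing. C8-N5 drops to a single bond, and C7-C4 drops to a single bond.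

The step drawn here, read from left to right, is a 1,3-dipolar cycloaddition of a nitrone to an alkene.

The calculation locates an exo saddle point at which the reacting atoms form a ring of five atoms, with the carbonyl of the acetyl group on C8 turned s-trans to the C8-N5 bond. That saddle point and the minima on both sides were optimised at B3LYP-D3(BJ)/def2-SVP in the gas phase, and every other level here is a single point on those same structures.

Anyone who lifts a barrier out of a paper for planning a synthesis needs two answers. What happens to the barrier when the structures stay put and only the level changes? And what does each level then give for the barrier and for the reaction energy?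

Unless something else is named, an energy here is an electronic energy at B3LYP-D3(BJ)/def2-SVP in the gas phase and a barrier is counted from the separated molecules.

Start with the dispersion term: at B3LYP-D3(BJ)/def2-SVP, in electronic energy, the D3(BJ) dispersion term lowers the barrier, counted from the separated molecules, by 10.4 kcal/mol. Then the basis set changes: in electronic energy in the gas phase, the change from B3LYP-D3(BJ)/def2-SVP to B3LYP-D3(BJ)/def2-TZVP//B3LYP-D3(BJ)/def2-SVP raises the barrier, counted from the separated molecules, by 5.5 kcal/mol. Now the basis set stays as it was and another functional comes in: in electronic energy in the gas phase, the change from B3LYP-D3(BJ)/def2-SVP to ωB97X-D/def2-SVP//B3LYP-D3(BJ)/def2-SVP raises the barrier, counted from the separated molecules, by 1.7 kcal/mol.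

Now the barriers themselves. One set of structures, the saddle point and the minima on both sides as optimised at B3LYP-D3(BJ)/def2-SVP, gives a barrier in electronic energy above the separated molecules in the gas phase of 6.1 kcal/mol at B3LYP-D3(BJ)/def2-SVP, 16.5 kcal/mol at B3LYP/def2-SVP, 11.6 kcal/mol at B3LYP-D3(BJ)/def2-TZVP, 5.1 kcal/mol at PBE0-D3(BJ)/def2-SVP and 7.8 kcal/mol at ωB97X-D/def2-SVP.

The other end of the path gets the same treatment: what does each level give for going from the two separate molecules to the product `CC(=O)[C@@H]1C[C@H](N(C)C(C)=O)ON1C`?

The level of the geometry gives a -26.5 kcal/mol reaction energy in electronic energy between the separate, relaxed molecules of the two sides at B3LYP-D3(BJ)/def2-SVP in the gas phase. Next comes a -18.1 kcal/mol reaction energy in electronic energy between the separate, relaxed molecules of the two sides at B3LYP/def2-SVP//B3LYP-D3(BJ)/def2-SVP in the gas phase. The change of basis set brings a -19.2 kcal/mol reaction energy in electronic energy between the separate, relaxed molecules of the two sides at B3LYP-D3(BJ)/def2-TZVP//B3LYP-D3(BJ)/def2-SVP in the gas phase. Of the two remaining levels, one gives a -34.0 kcal/mol reaction energy in electronic energy between the separate, relaxed molecules of the two sides at PBE0-D3(BJ)/def2-SVP//B3LYP-D3(BJ)/def2-SVP in the gas phase. The other gives a -35.2 kcal/mol reaction energy in electronic energy between the separate, relaxed molecules of the two sides at ωB97X-D/def2-SVP//B3LYP-D3(BJ)/def2-SVP in the gas phase. Outside that comparison, for steps of this kind the more reliable ωB97M-V/def2-TZVP puts the reaction energy about 12 kcal/mol lower than B3LYP-D3(BJ)/def2-TZVP does, which would make it about -31 kcal/mol for this step. ωB97M-V/def2-TZVP also gives this step a barrier of 10.9 kcal/mol.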